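One change separates the two aldehydes: the group on the methylene beside the carbonyl carbon is 3-furyl in `O=CCc1ccoc1` and difluoromethyl in `O=CCC(F)F`. Everything else stays put, and both meet the diene `C1=CC2(C=C1)CC2`. Drawn for the 3-furyl member, the step is `C1CC12[CH:5]=[CH:8][CH:4]=[CH:3]2.c1cc(C[CH:2]=[O:1])co1>>c1cc(C[C@H:2]2[C@@H:5]3C4(CC4)[C@@H:3]([CH:4]=[CH:8]3)[O:1]2)co1`. The difluoromethyl member carries the same labels. C5 and C3 are the two ends of the diene, C2 is the aldehyde carbon and O1 its oxygen. Two bonds form, C5-C2 and C3-O1. In the drawing, C2-O1 drops to a single bond, C5-C8 and C4-C3 drop to single bonds, and C8-C4 rises to a double bond.

Where does the change sit? C2 gains a bond, the methylene is its neighbour and gains none, and the group hangs on that methylene. That places the varied group further off, one atom past the neighbour of a reacting atom.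

What can a group out there do to the step? How high is each barrier? Does anything move at C5-C2, the bond at the carbon closest to the group, or at C3-O1 on the oxygen side? And where does each member end up?

Convention for these notes: unless the sentence names something else, read every energy as electronic energy at ωB97M-V/def2-TZVP on geometries from B3LYP-D3(BJ)/def2-SVP in the gas phase and every barrier as measured from the separated molecules. On the barrier, from the difluoromethyl member to the 3-furyl member the barrier in electronic energy above the separated molecules at ωB97M-V/def2-TZVP//B3LYP-D3(BJ)/def2-SVP in the gas phase goes up by 1.4 kcal/mol, from 19.8 kcal/mol to 21.2 kcal/mol.

Now the transition states. For each member the reacting atoms form a ring of six atoms, and the shape is endo. One note on terms: by bond order is meant the Wiberg bond order in the IAO basis, at B3LYP-D3(BJ)/def2-SVP. C2 stands next to the methylene with the group, and the bond to look at there is C5-C2. Then comes C3-O1, at the oxygen. How far has each come, and how evenly do the two move? The two members are about the same in the mean share of their change in bond order that the two forming bonds have made, the share of its change in bond order that C5-C2 has made, the share of its change in bond order that C3-O1 has made and the synchronicity, all at the transition state. Inside each member, which new bond has got further? At the transition state of the 3-furyl member, C3-O1 is less advanced than C5-C2. At the transition state of the difluoromethyl member, C3-O1 is less advanced than C5-C2. And where on the path does the saddle point lie? The transition state is central in both members.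

The end of the step comes next, with both new bonds closed. The reaction energy in electronic energy between the separate, relaxed molecules of the two sides at ωB97M-V/def2-TZVP//B3LYP-D3(BJ)/def2-SVP in the gas phase for the difluoromethyl member, -10.6 kcal/mol, is lower than that for the 3-furyl member, -8.9 kcal/mol.

Last, a second reading of the two barriers. The barrier in electronic energy above the separated molecules at B3LYP-D3(BJ)/def2-SVP in the gas phase for the difluoromethyl member, 16.9 kcal/mol, and that for the 3-furyl member, 17.9 kcal/mol, are about the same.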